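The forecaster saw only the drawing and none of the calculation: the two structures, the bonds that change, the level, the medium and what was asked. It had no energy, no length and no charge in hand. The step as drawn is `CO[C@H:1]1[CH:7]=[C:3](C2CC2)[C:4]1=O>>CO/[CH:1]=[CH:7]\[C:3](C1CC1)=[C:4]=O`. The step drawn here, read from left to right, is an electrocyclic ring opening of a cyclobutenone to a vinylketene.

The starting ring has four atoms. C1 carries the methoxy group and a hydrogen, C7 carries a hydrogen, C3 carries the cyclopropyl group, and C4 is the carbonyl carbon. C7 and C3 share the ring double bond. On the way to the product C4-C1 breaks, C4-C3 rises to a double bond, C7-C1 rises to a double bond, and C3-C7 drops to a single bond. The ring is gone at the product end, and C4 sits in the ketene, doubly bonded to both C3 and its oxygen.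

From that drawing the forecaster reasoned that the methoxy group would end up on the same side of the new C1-C7 double bond as C3. It inferred that the methoxy group would have to turn inward as C4-C1 stretched. The forecaster judged that inward turn to be the unfavorable sense, with the oxygen lone pair pushed toward the developing ketene and the methoxy group running into C3 and the cyclopropyl group. It therefore expected a harder path than the opening of the parent cyclobutenone. The forecaster pictured C4-C1 at the saddle point stretched well past a normal single bond yet short of broken. It expected a central transition state, roughly midway between reactant and product.

Now the calculation. Its saddle point has a single imaginary frequency of 676i cm-1, and the path runs in one stage. The breaking bond starts out with C4-C1 at 1.58 Å at the reactant end of the path and reaches C4-C1 at 2.15 Å at the transition state. The forecast of 2.12 Å for C4-C1 is 0.03 Å shorter than the calculated value and counts as a hit.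

Next, how far each bond has come. Here bond orders are Wiberg bond orders in the IAO basis and charges are IAO charges, at B3LYP-D3(BJ)/def2-SVP. The saddle point shows C4-C1 with a bond order of 0.39 at the transition state. C4-C1 stands at 57% of its change in bond order. Around the rest of the ring the saddle point shows C4-C3 with a bond order of 1.30, C7-C1 with a bond order of 1.29 and C3-C7 with a bond order of 1.38. The blind forecast that the transition state would be central holds: this is a central transition state.

The two ends of the breaking bond can also be read by charge. The carbonyl carbon has C4 with a charge of 0.34 e at the reactant end of the path and C4 with a charge of 0.34 e at the transition state. The methoxy-bearing carbon has C1 with a charge of 0.04 e at the reactant end of the path and C1 with a charge of 0.00 e at the transition state.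

Now the energies. What follows is free energy (low modes after Grimme, 1 atm) at ωB97M-V/def2-TZVP on geometries from B3LYP-D3(BJ)/def2-SVP in the gas phase wherever nothing else is named, with each barrier counted from the minimum at the reactant end of the path. The opening carries a 2.6 kcal/mol reaction energy in free energy (low modes after Grimme, 1 atm) between the minima at the two ends of the path at ωB97M-V/def2-TZVP//B3LYP-D3(BJ)/def2-SVP in the gas phase.

Then the surroundings. Going from the gas phase to a conductor-like polarizable continuum model of toluene at B3LYP-D3(BJ)/def2-SVP, in electronic energy, moves the barrier, counted from the reactant at its lowest located minimum, by 0.3 kcal/mol, which counts as about the same. In the second model, going from the gas phase to the SMD (solvation model based on density) continuum model of toluene at B3LYP-D3(BJ)/def2-SVP, in electronic energy, raises the barrier, counted from the reactant at its lowest located minimum, by 1.1 kcal/mol. For the other medium, going from the gas phase to a conductor-like polarizable continuum model of acetonitrile at B3LYP-D3(BJ)/def2-SVP, in electronic energy, moves the barrier, counted from the reactant at its lowest located minimum, by 0.5 kcal/mol, which counts as about the same. And again with the second model, going from the gas phase to the SMD (solvation model based on density) continuum model of acetonitrile at B3LYP-D3(BJ)/def2-SVP, in electronic energy, raises the barrier, counted from the reactant at its lowest located minimum, by 1.1 kcal/mol.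

That leaves the climb itself. Across the methods, the barrier in free energy (low modes after Grimme, 1 atm) above the minimum at the reactant end of the path in the gas phase, always with the saddle point and the minima on both sides as optimised at B3LYP-D3(BJ)/def2-SVP, comes to 31.2 kcal/mol at B3LYP-D3(BJ)/def2-SVP, 30.8 kcal/mol at B3LYP-D3(BJ)/def2-TZVP, 36.8 kcal/mol at ωB97X-D/6-311+G(d,p), 37.0 kcal/mol at ωB97X-D/def2-SVP and 36.4 kcal/mol at ωB97M-V/def2-TZVP. The blind forecast of 34.0 kcal/mol for the barrier in free energy (low modes after Grimme, 1 atm) above the minimum at the reactant end of the path at ωB97M-V/def2-TZVP//B3LYP-D3(BJ)/def2-SVP in the gas phase lies 2.4 kcal/mol under the calculated value.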